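A: Two bonds change as drawn in `C[C:7](=[CH2:6])[CH2:8][O:3][S@@:4](=O)c1ccc(Br)cc1>>C[C:7]([CH2:6][S:4](=O)(c1ccc(Br)cc1)=[O:3])=[CH2:8]`: C6-S4 forms and C8-O3 breaks.

B: What sits on the reacting atoms?

A: C8 is a methylene carbon bonded to O3 and C7. C7 carries a methyl group and the double bond to the methylene end C6. S4 carries O3, a second oxygen and the bromophenyl ring.

B: And the bonds in between?

A: C6-C7 drops to a single bond and C7-C8 rises to a double bond. O3 stays on S4, and O3-S4 is drawn double in the product.

A: As drawn, from left to right, this step is a [2,3] rearrangement of an allyl sulfinate to an allyl sulfone.

B: Does the path stop at an intermediate on the way?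

A: The path has a single stage.

B: How long are C6-S4 and C8-O3 at the saddle point?

A: The reacting atoms form a ring of five atoms, and the optimised structure has lengths of 2.55 Å for C6-S4 and 2.07 Å for C8-O3 at the transition state. For scale, the path holds a C8-O3 distance of 1.44 Å at the reactant end of the path and a C6-S4 distance of 1.84 Å at the product end of the path. By bond order is meant the Wiberg bond order in the IAO basis, by charge the IAO charge, at B3LYP-D3(BJ)/def2-SVP.

B: How far has each bond come in that measure?

A: C8-O3 has made 62% of its change in bond order at the transition state, and C6-S4 has made 28% of its change in bond order. On average the two forming and breaking bonds stand at 45% of their change in bond order, and this is a central transition state.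

B: Which of the two moves ahead along the path?

A: Along the path C6-S4 lags behind C8-O3.

B: Where does the charge go while C8-O3 opens?

A: Set side by side, the path has O3 with a charge of -0.57 e at the reactant end of the path and O3 with a charge of -0.75 e at the transition state. Its neighbour has S4 with a charge of 1.24 e at the reactant end of the path and S4 with a charge of 1.44 e at the transition state.

B: How high is the climb to that saddle point?

A: Here the level is M06-2X/def2-TZVP//B3LYP-D3(BJ)/def2-SVP in the gas phase, energies are told in electronic energy and a barrier is measured from the reactant at its lowest located minimum, save where something else is named. The calculation gives a 40.0 kcal/mol barrier at M06-2X/def2-TZVP//B3LYP-D3(BJ)/def2-SVP in the gas phase, in electronic energy, above the reactant at its lowest located minimum.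

B: And with a continuum around the molecule?

A: Going from the gas phase to the SMD (solvation model based on density) continuum model of acetonitrile at B3LYP-D3(BJ)/def2-SVP, in electronic energy, lowers the barrier, counted from the reactant at its lowest located minimum, by 2.7 kcal/mol.

B: Where does the step end?

A: It closes with a reaction energy of -8.8 kcal/mol at M06-2X/def2-TZVP//B3LYP-D3(BJ)/def2-SVP in the gas phase, in electronic energy, between the reactant and the product, each at its lowest located minimum.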